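Bonds to make and break in `[N-:1]=[N+:2]=[O:7].CC(C)O[CH:6]=[C:3](C)C>>CC(C)O[C@H:6]1[O:7][N:2]=[N:1][C:3]1(C)C`: O7-C6 and N1-C3 form, and no atom leaves its partner. The step drawn here, read from left to right, is a 1,3-dipolar cycloaddition of nitrous oxide to an alkene.

Nitrous oxide is drawn as a chain of three atoms, N1, N2 and O7, joined by two double bonds, with a formal minus on the end nitrogen N1 and a formal plus on the central nitrogen N2. O7, at the other end of the chain, carries no formal charge. The alkene is also an ether: C6 is double-bonded to C3 and carries one hydrogen and an isopropoxy group, bound through its oxygen. C3 carries two methyl groups. O7 lands on the carbon with the isopropoxy group, and N1 on the carbon with the two methyl groups. C6-C3 drops to a single bond, and O7-N2 drops to a single bond. The product has no formal charges, and its ring has five atoms: C6, O7, N2, N1 and C3. C6 is a stereocentre in the product as drawn.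

One level serves throughout, B3LYP-D3(BJ)/def2-SVP, and the energies are electronic; a solvent model enters by single points alone, on the geometries optimised in the gas phase; the zero of every barrier is the separated molecules. This step's barrier stands at 19.0 kcal/mol in a conductor-like polarizable continuum model of acetonitrile and at 17.4 kcal/mol in the SMD (solvation model based on density) continuum model of acetonitrile, a shift of -1.6 kcal/mol with the change of model. Among the steps counted for the class, 284 in all, the shifts centre on a median of -1.5 kcal/mol, with eight of ten inside -1.9 kcal/mol to -1.2 kcal/mol; this step is one of the counted; it lies within that span. If a further step of this class is in question, the estimate of the barrier in the SMD model of acetonitrile is the value in the conductor-like model of acetonitrile less 1.5 kcal/mol, plus or minus 0.4 kcal/mol (so far does the span reach from its median); what the margin covers is the shift's spread among the counted steps, not a model's error. Worked through for this step, 19.0 kcal/mol less 1.5 kcal/mol equals 17.5 kcal/mol, beside 17.4 kcal/mol computed in the SMD model of acetonitrile; the gap, 0.1 kcal/mol, lies inside the margin; without the 1.5 kcal/mol of the rule the gap is 1.6 kcal/mol.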